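Reading `COC(=O)C[n:8]1[n:3][c:4](C)[o:2][c:9]1=O` from the left: a methyl ester, then a methylene carbon, then N8, which is a ring atom. The methylene carbon is the only substituent on N8, and it stands between N8 and the ester carbonyl. Across the ring, C4 bears a methyl group. C9 bears a carbonyl oxygen outside the ring and sits between N8 and O2. The ring has five atoms as drawn: N8, N3, C4, O2 and C9, with a double bond between N3 and C4. N3 and O2 carry no substituent, and no atom of this molecule carries a formal charge. The whole step as drawn: `COC(=O)C[n:8]1[n:3][c:4](C)[o:2][c:9]1=O>>COC(=O)C[N-:8][N+:3]#[C:4]C.O=[C:9]=[O:2]`. As drawn, from left to right, this step is a loss of carbon dioxide from a 1,3,4-oxadiazol-2(3H)-one to a nitrile imine. One molecule goes in and two come out. Two ring bonds break, C4-O2 and N8-C9, and these two share no atom. That leaves two fragments: N8, N3 and C4 with their substituents, and C9 with O2 and the carbonyl oxygen. C4-N3 rises to a triple bond, and C9-O2 rises to a double bond. N3-N8 is drawn as a single bond on both sides of the arrow. In the new open chain, C4 keeps its methyl group, N3 now carries a formal positive charge, and N8 carries a formal negative charge and keeps the methylene carbon. C9 now bears two double bonds to oxygen, one of them to O2. The ester group has no bond that changes. Electronic energies in the gas phase, barriers from the reactant at its lowest located minimum; both levels on geometries from B3LYP-D3(BJ)/def2-SVP. At M06-2X/def2-TZVP this step's barrier is 56.4 kcal/mol, at ωB97M-V/def2-TZVP 57.8 kcal/mol: a move by +1.4 kcal/mol. For that change the class's median is +0.7 kcal/mol over 54 steps computed alike; eight of ten lie between +0.5 kcal/mol and +1.4 kcal/mol; this step lies at the upper edge of that span. For a next step of this class computed alike: add the class's median to the barrier at M06-2X/def2-TZVP and allow for 0.7 kcal/mol: in eight of ten or more of these steps the sum lay that near the barrier at ωB97M-V/def2-TZVP. For this step too the sum came within the allowance: 57.1 kcal/mol, 0.7 kcal/mol from its barrier at ωB97M-V/def2-TZVP; with nothing added the two barriers lie 1.4 kcal/mol apart; this step is itself among the 54 steps counted.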